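Two bonds are at stake in `C/[C:7]([CH3:5])=[CH:8]/[N-:6][N+:9]#[C:3]c1ccc(C(F)(F)F)cc1>>C[C:7](=[CH2:5])/[CH:8]=[N:6]\[N:9]=[CH:3]\c1ccc(C(F)(F)F)cc1`: H5-C3 has to form and H5-C5 has to break. As drawn, from left to right, this step is a [1,6] shift of hydrogen from a methyl group, cis to the dipole on the far carbon of the vinyl group, to the nitrile carbon of an N-vinyl nitrile imine, giving an azine. This shift is one of two rival steps of this nitrile imine, and this record does not show it to beat the other, ring closure to a 4H-pyrazole. Throughout, by bond order is meant the Wiberg bond order in the IAO basis.

In the drawn reactant H5 is bonded to C5, one of the two methyl carbons on C7. C3 is the nitrile carbon, and it carries the benzene ring with the trifluoromethyl group at the para position. From C5 the chain of heavy atoms runs through C7, C8, N6 and N9 to C3, so the hydrogen has to get from one end of that chain to the other. N6 is drawn with a formal minus charge and N9 with a formal plus charge, and the drawn product has neither. The heavy-atom chain changes too, as drawn. C5-C7 rises to a double bond, C8-N6 rises to a double bond, C7-C8 drops to a single bond, and N9-C3 drops from a triple to a double bond. The other methyl group on C7 and the benzene ring stay as drawn.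

For a synthetic chemist, the plain things to ask of this shift are where its top lies and what it costs. For the energies, unless something else is named, an energy here is an electronic energy at B3LYP-D3(BJ)/def2-SVP in the gas phase and a barrier is counted from the minimum at the reactant end of the path.

To see where H5 stands on the way, look at C3 and C5, the two carbons it moves between. 50% of the way along the stretch of the path in which the bonds change, the electronic energy at B3LYP-D3(BJ)/def2-SVP in the gas phase lies 21.6 kcal/mol above the minimum at the reactant end of the path; H5-C3 measures 1.43 Å (bond order 0.37), H5-C5 measures 1.30 Å (0.56).

Where does the transition state lie? The transition state comes at 52% of the stretch of the path in which the bonds change.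

How high is that top of the path? The calculation gives a barrier of 21.8 kcal/mol at B3LYP-D3(BJ)/def2-SVP in the gas phase, in electronic energy, above the minimum at the reactant end of the path. A second level of theory gives a barrier of 22.1 kcal/mol at ωB97M-V/def2-TZVP//B3LYP-D3(BJ)/def2-SVP in the gas phase, in electronic energy, above the minimum at the reactant end of the path.

How far have the bond changes come at the transition state? Judged by how far the bond changes have come at the transition state, 47% on average (under 40% early, over 60% late), the transition state is central; the per cent of the stretch says where it lies on the way, which is another measure. Along the path the bonds change in one stage.

Now go past the top and look again at C3 and C5, the carbons on either side of H5. 99% of the way along the stretch of the path in which the bonds change, the electronic energy at B3LYP-D3(BJ)/def2-SVP in the gas phase lies 5.0 kcal/mol above the minimum at the reactant end of the path; H5-C3 measures 1.10 Å (bond order 0.87), H5-C5 measures 2.01 Å (0.04).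

The path goes on beyond the point at 99% of that stretch: the energy there is still 28.7 kcal/mol above the minimum at the product end of the path. The step comes with a reaction energy of -23.7 kcal/mol at B3LYP-D3(BJ)/def2-SVP in the gas phase, in electronic energy, between the minima at the two ends of the path.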